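`Cl[C:2]([CH:9]=[CH2:1])=[CH2:3].c1ccc([C:8](c2ccccc2)=[S:5])cc1`

What sits at the atoms that react? C8 carries two phenyl rings and a double bond to S5, and S5 has no other neighbour. C3 and C1 are the two methylene ends of the diene. Next to C3 stands C2, which bears the chlorine, and next to C1 stands C9, which bears one hydrogen. The step as drawn is `Cl[C:2]([CH:9]=[CH2:1])=[CH2:3].c1ccc([C:8](c2ccccc2)=[S:5])cc1>>Cl[C:2]1=[CH:9][CH2:1][S:5][C:8](c2ccccc2)(c2ccccc2)[CH2:3]1`.

As drawn, from left to right, this step is a hetero-Diels-Alder reaction of a diene with a thiocarbonyl compound.

Which molecules stand on the two sides? On the left are two separate molecules, the diene `C=CC(=C)Cl` and the thiocarbonyl compound `S=C(c1ccccc1)c1ccccc1`, a thioketone with two phenyl rings. On the right stands one molecule, `ClC1=CCSC(c2ccccc2)(c2ccccc2)C1`, a six-membered ring of five carbons and one sulfur.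

Which bonds are new on the product side? Two bonds form. C3-C8 forms between the methylene end beside the chlorine-bearing carbon and the thiocarbonyl carbon. C1-S5 forms between the other methylene end and the sulfur. S5 now has two carbon neighbours, C1 and C8.

Which bonds are gone? As drawn, no pair of atoms loses its connection; three double bonds become single ones, and one single bond becomes double. C8-S5 drops to a single bond. C3-C2 drops to a single bond. C9-C1 drops to a single bond. C2-C9 rises to a double bond, the one double bond of the new ring.

Where does the chlorine stand in the product? It stands on C2, a ring atom at one end of that double bond.

By reaction energy is meant the difference between the separate, relaxed molecules of the two sides; all energies are electronic energies in the gas phase; both levels are run on one set of geometries, from B3LYP-D3(BJ)/def2-SVP. This step's reaction energy is -33.4 kcal/mol at B3LYP-D3(BJ)/def2-SVP and -37.7 kcal/mol at ωB97M-V/def2-TZVP: a shift of -4.3 kcal/mol. For this class (160 counted steps), the shift has a median of -3.8 kcal/mol, eight of ten from -5.9 kcal/mol to -1.6 kcal/mol; this step is among those counted and lies inside that span. For a further step in this class, the estimate of the reaction energy at ωB97M-V/def2-TZVP is the value at B3LYP-D3(BJ)/def2-SVP less 3.8 kcal/mol, usually to within 2.2 kcal/mol (how far that span reaches from its median); the margin tells how well the one level can stand in for the other in this class, not how accurate either is; 2.2 kcal/mol of margin on a median of 3.8 kcal/mol is more than half: what carries to a further step is the direction of the shift more than its size. This step by the rule: -33.4 kcal/mol less 3.8 kcal/mol comes to -37.2 kcal/mol; the value computed at ωB97M-V/def2-TZVP is -37.7 kcal/mol, a gap of 0.5 kcal/mol, inside the margin; without the median shift the two values lie 4.3 kcal/mol apart.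

How often such an estimate holds was counted on some computed cases of the class; for further cases it may hold less often.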